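How high is the barrier to the one new carbon-carbon bond in this step? The reaction as drawn is `N(C(=O)N(C[CH:6]=[CH2:4])c1ncnc([c:9]1)N)c1c(F)c(ccc1F)NS(CCC)(=O)=O>>Nc1[c:9]2[C@H:6](CN(c2ncn1)C(=O)Nc1c(c(NS(=O)(CCC)=O)ccc1F)F)[CH2:4]`. In kind, the step is an attack of an aryl radical on an allyl group that closes a five-membered ring. In the reactant, C9 is the ring carbon that carries the open valence and no hydrogen. It stands between the ring carbon bearing the amino group and the ring carbon bearing the urea nitrogen. That same nitrogen carries the allyl group: a methylene links it to C6, and C6 is joined by a double bond to the terminal C4. Reading across to the product, C6-C9 forms and closes the ring. C4-C6 becomes single, and C4 stands as a methylene end with the open valence. C6 then carries one hydrogen, C4, C9 and the methylene. Two questions come from these drawings. How far apart are C6 and C9 in the transition structure? And what has become of C4-C6 there? The transition state shows a C6-C9 distance of 2.34 Å in the transition structure, alongside C4-C6 measuring 1.34 Å at the saddle. For comparison, the reactant has C4-C6 measuring 1.32 Å at the path's start. The product has C6-C9 at 1.51 Å in the path's last minimum and C4-C6 measuring 1.49 Å at the end of the path. How high, then, is the climb to that transition state, and what is the energy balance of the step? For the energies, counting starts at the path's first minimum, with gas-phase electronic energy. OrbMol v2 (a neural network potential) produced the energies and geometries. The calculation gives the step a barrier of 1.7 kcal/mol. Beside it stands a reaction energy of -36.9 kcal/mol, between the two end minima. The barrier comes from a single starting conformer. The potential was fitted to ωB97M-V in def2-TZVPD.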